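Set `[H]/N=[C:10](/[CH3:4])[CH:1](C)[CH:12]=O>>C[CH:1]=[C:10]=N.O=[CH:12][CH3:4]`, the first reaction, beside `C[C:13](O[C:8](C)(O)[CH2:7][CH3:3])=[CH2:6]>>C[C:13]1([CH3:6])O[C:8]1(C)O.[CH2:3]=[CH2:7]`, the second reaction. Each drawing carries labels on its reacting atoms, and those labels are the terms in which the changes are told below.

The first reaction starts from `[H]/N=[C:10](/[CH3:4])[CH:1](C)[CH:12]=O`, an imine that also bears an aldehyde group. The imine carbon C10 carries the nitrogen with its hydrogen, the methyl group C4 and the chain carbon C1. C1 holds a hydrogen, a methyl group of its own and the aldehyde carbon C12, which has its hydrogen and its doubly bonded oxygen. Hydrogens sit on the nitrogen, on C1, on C12 and on the two methyl groups, and the drawing leaves every one of them on the atom that held it. Which bonds have to change to reach the right-hand side? The change runs among the carbons C1, C10, C4 and C12. C4-C12 forms and C4-C10 breaks: the methyl group C4 passes from the imine carbon to the aldehyde carbon. C1-C12 breaks, and C1-C10 rises to a double bond. At the transition state the reacting atoms form a ring of four atoms. On the right stand acetaldehyde, `O=[CH:12][CH3:4]`, in which C12 keeps its oxygen and its hydrogen and now bears C4, and the ketenimine `C[CH:1]=[C:10]=N`, in which C10 has double bonds to C1 and to nitrogen. The nitrogen keeps its hydrogen, and the methyl group on C1 stays there.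

All barriers here stand at ωB97M-V/def2-TZVP on geometries from B3LYP-D3(BJ)/def2-SVP in the gas phase; each barrier is counted from the minimum at the reactant end of the path. Temperature 298.15 K; zero-point and thermal terms from a frequency calculation at B3LYP-D3(BJ)/def2-SVP. From electronic energy to free energy, the first reaction's barrier in kcal/mol reads 94.2 (electronic energy), 90.6 (zero-point energy added), 90.6 (enthalpy), 91.0 (free energy, harmonic, 1 atm), 90.8 (free energy, low modes after Grimme, 1 M).

The second reaction starts from `C[C:13](O[C:8](C)(O)[CH2:7][CH3:3])=[CH2:6]`, an enol ether in which an oxygen links C13 to C8. C13 carries a methyl group and a double bond to the methylene carbon C6. C8 carries a methyl group, a hydroxyl group and an ethyl group, whose methylene carbon is C7 and whose methyl carbon is C3. Among the hydrogens of C3 stands H3, the one that moves, named here after that carbon. Hydrogens also sit on the two other methyl groups, on C6, on C7 and on the hydroxyl oxygen. C3-H3 breaks and C6-H3 forms: H3 passes from the methyl carbon C3 to the methylene carbon C6. C8-C7 breaks and C8-C13 forms, and the oxygen that linked C13 to C8 becomes part of a three-membered ring. C7-C3 rises to a double bond, and C13-C6 drops to a single bond. At the transition state the reacting atoms C6, C13, C8, C7, C3 and H3 form a ring of six atoms. On the right stand ethene, `[CH2:3]=[CH2:7]`, built from C3 and C7, and the epoxide `C[C:13]1([CH3:6])O[C:8]1(C)O`, in which C6 is now a methyl group on C13 and C8 keeps its hydroxyl and methyl groups.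

The barrier of the second reaction, kind by kind, in kcal/mol: 94.9 (electronic energy), 89.6 (with zero-point energy), 89.4 (enthalpy), 90.4 (free energy, harmonic, 1 atm), 90.0 (free energy, low modes after Grimme, 1 M). From 1 atm to 1 M neither free-energy barrier moves: in each reaction one species becomes one saddle point. The low modes' treatment after Grimme moves the first reaction's barrier by -0.2 and the second's by -0.4 kcal/mol in the last step, apart from the standard state.

Each of the two drawings has a carbon-carbon bond that forms and a carbon-carbon bond that breaks. What travels is a methyl group in the first reaction and a hydrogen atom in the second. The first reaction holds a nitrogen and a carbonyl oxygen; the second holds an ether oxygen and a hydroxyl group. In the first reaction the carbonyl oxygen stays doubly bonded to its carbon, and in the second the ether oxygen stays bonded to both of its carbons. A three-membered ring appears in the second reaction alone, and a carbon with two double bonds in the first alone. Both drawings have hydrogens on methyl groups; the first has others on the nitrogen and the aldehyde carbon, the second on methylene carbons and the hydroxyl oxygen.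

On the two drawings side by side, one or more of the bonds that form or break in the second reaction end at a hydrogen atom, in the first reaction none does; both start from one molecule and end as more than one; the two are paired because their electronic barriers lie within 5.0 kcal/mol, their heavy atoms within three, they share no molecule and are not of one class. In electronic energy and in free energy (low modes after Grimme, 1 M) alike the two barriers lie within 1.0 kcal/mol of each other. Step by step, the first reaction's barrier less the second's changes by +1.7 with zero-point energy, by +0.2 on the way to enthalpy, by -0.6 on the way to free energy and by +0.2 kcal/mol in the last step: together +1.5 kcal/mol, from -0.7 kcal/mol in electronic energy to +0.8 kcal/mol in free energy (low modes after Grimme, 1 M); a plus raises the first reaction's barrier against the second's. No other step moves the gap as far as zero-point energy does; among pairs of this kind (a hydrogen at the changing bonds in one reaction alone; both from one molecule to more than one) chosen as this one is, computed alike, in which one step leads at all, it is that step in 81 of every 100; what zero-point energy gives, the step to free energy takes back in part. Zero-point energy shifts the second reaction's barrier by -5.3 and the first reaction's by -3.6 kcal/mol; the lower of the two steps is the second reaction's.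

In the second reaction as drawn, C3-H3 sits at the methyl end of the ethyl group on C8. Counted off the drawings, the first reaction has nine bonds to hydrogen at its start and the second fourteen. The first reaction has nine modes above 2,500 cm-1 in the reactant and nine at the saddle point; the second has fourteen and thirteen; in both the first count equals the number of bonds to hydrogen atoms; the second reaction has one such mode fewer at its saddle point and one bond to hydrogen that breaks, C3-H3; the first reaction has none fewer and none that breaks. Of the two zero-point steps the modes above 2,500 cm-1 give +0.3 in the first reaction and -4.3 kcal/mol in the second, the lower in the second reaction; all other modes together give -3.9 in the first and -1.0 kcal/mol in the second. In this pair, as in 82 of 100 of its kind, the lower zero-point step is that of the reaction with a hydrogen among the atoms whose bonds form or break; here every pair of the kind is counted, whichever step leads, and only the two zero-point steps are compared. Stretches of bonds to hydrogen make up the modes above 2,500 cm-1; the second reaction's saddle point has one such stretch fewer than the reactant, that of the bond to hydrogen that breaks, and that stretch's zero-point energy comes off the barrier; all other modes together close again 2.9 kcal/mol of the gap of 4.6 kcal/mol that the modes above 2,500 cm-1 put between the two zero-point steps.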